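`Fc1ccc(-c2ccc([C:9]3=[CH:3][C:7](=[O:5])[C:4](=[O:1])[O:6]3)cc2)cc1`

Which bonds change when this ring gives up carbon monoxide, and what barrier belongs to the step? The reactant holds a five-membered ring of four carbons and one oxygen, running C9, C3, C7, C4, O6 and back to C9. C9 carries a phenyl ring, and that phenyl ring has a para-fluorophenyl group at its para position. C3, doubly bonded to C9, carries one hydrogen. C7 is a ketone carbon with its oxygen O5, and C4, right beside it, is a carbonyl carbon with its oxygen O1. O6 is the ring oxygen between C4 and C9, which makes C4 and O6 the two ring members of a cyclic ester. The step as drawn is `Fc1ccc(-c2ccc([C:9]3=[CH:3][C:7](=[O:5])[C:4](=[O:1])[O:6]3)cc2)cc1>>Fc1ccc(-c2ccc([C:9]([CH:3]=[C:7]=[O:5])=[O:6])cc2)cc1.[C-:4]#[O+:1]`. The step drawn here, read from left to right, is a loss of carbon monoxide from a furan-2,3-dione to an alpha-oxoketene. Two ring bonds break, O6-C4 and C4-C7, and no new bond forms between separate atoms. C4 is lost from the ring with O1 attached, and C4-O1 rises to a triple bond, drawn with a formal negative charge on C4 and a formal positive charge on O1. O6-C9 rises to a double bond, giving a ketone at C9. C3-C9 drops to a single bond. C7-C3 rises to a double bond, and C7 then has two neighbours, C3 and O5, with a double bond to each. The ring is gone, and the organic product is an open chain running O6, C9, C3, C7, O5. Each barrier stands above the reactant at its lowest located minimum; all barriers rest on electronic energies from B3LYP-D3(BJ)/def2-SVP; no structure was relaxed in a solvent model: each such model acts on the gas-phase geometries as they are. From the gas phase to a conductor-like polarizable continuum model of acetonitrile this step's barrier goes from 28.7 kcal/mol to 32.3 kcal/mol, and the shift is +3.6 kcal/mol. Looking at all 368 counted steps of this class, the shifts centre on a median of +3.1 kcal/mol, with eight of ten inside +1.8 kcal/mol to +3.7 kcal/mol; this step, itself counted, lies within that span. With a further step of the class in view, the estimate of the barrier in the conductor-like model of acetonitrile is the value in the gas phase plus 3.1 kcal/mol; that estimate has a margin of 1.3 kcal/mol, the farthest that the span runs from its median; that margin is on the change of medium alone. On the present step 28.7 kcal/mol plus 3.1 kcal/mol comes out at 31.8 kcal/mol, beside 32.3 kcal/mol computed in the conductor-like model of acetonitrile, and that leaves 0.5 kcal/mol, inside the margin; the barrier in the gas phase, left as it is, lies 3.6 kcal/mol from the value computed in the conductor-like model of acetonitrile.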